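`[CH2:8]=[CH:2][CH:5]=[CH2:4].CC[C:6](C=O)=[CH2:9]`

C6 carries an ethyl group and a formyl group, and C9 beside it is a plain methylene end. In the other molecule C4 and C8 are the two methylene ends, with C5 and C2 between them. Drawn out, the step is `[CH2:8]=[CH:2][CH:5]=[CH2:4].CC[C:6](C=O)=[CH2:9]>>CC[C@:6]1(C=O)[CH2:4][CH:5]=[CH:2][CH2:8][CH2:9]1`. The step drawn here, read from left to right, is a Diels-Alder reaction. C8-C9 forms, C4-C6 forms, and a six-membered ring closes. C8-C2 drops to a single bond, C5-C4 drops to a single bond, C9-C6 drops to a single bond, and C2-C5 rises to a double bond. The saddle point in question is endo, with the formyl group s-cis to the reacting C9-C6 double bond.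

From the structures one would expect the formyl group on C6 to lower the empty orbital of the alkene and speed the reaction. The forecaster reasoned that the ethyl group on C6 would push electron density back and hinder the C4-C6 bond. It expected a barrier somewhat above that of the same reaction lacking the ethyl group. The forecaster reasoned that trading two pi bonds for two sigma bonds in a new ring would release energy. Losing the conjugation between carbonyl and alkene should take some of that back, and making a quaternary carbon should do the same.

Unless something else is named, an energy here is an electronic energy at ωB97M-V/def2-TZVP on geometries from B3LYP-D3(BJ)/def2-SVP in the gas phase and a barrier is counted from the separated molecules. The calculation gives a 19.2 kcal/mol barrier above the separated molecules, in electronic energy at ωB97M-V/def2-TZVP//B3LYP-D3(BJ)/def2-SVP in the gas phase. The blind forecast of 19.5 kcal/mol for the barrier in electronic energy above the separated molecules at ωB97M-V/def2-TZVP//B3LYP-D3(BJ)/def2-SVP in the gas phase was 0.3 kcal/mol too high, which counts as a hit.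

Now the other kinds of energy, same saddle point. The zero-point correction brings a 21.2 kcal/mol barrier above the separated molecules, in electronic energy with zero-point energy at ωB97M-V/def2-TZVP//B3LYP-D3(BJ)/def2-SVP in the gas phase. Next in line is a 20.3 kcal/mol barrier above the separated molecules, in enthalpy at ωB97M-V/def2-TZVP//B3LYP-D3(BJ)/def2-SVP in the gas phase. Then comes a 33.8 kcal/mol barrier above the separated molecules, in free energy (harmonic, 1 atm) at ωB97M-V/def2-TZVP//B3LYP-D3(BJ)/def2-SVP in the gas phase. Changing the low modes gives a 34.1 kcal/mol barrier above the separated molecules, in free energy (low modes after Grimme, 1 atm) at ωB97M-V/def2-TZVP//B3LYP-D3(BJ)/def2-SVP in the gas phase. For dissolved species the standard state of a free energy is the reference concentration at which each species is counted, the molar scale in place of a pressure. Switching to that state gives a 31.9 kcal/mol barrier above the separated molecules, in free energy (harmonic, 1 M) at ωB97M-V/def2-TZVP//B3LYP-D3(BJ)/def2-SVP in the gas phase, and with the low-mode treatment as well there is a 32.2 kcal/mol barrier above the separated molecules, in free energy (low modes after Grimme, 1 M) at ωB97M-V/def2-TZVP//B3LYP-D3(BJ)/def2-SVP in the gas phase.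

Now hold the geometries and change the method. With the saddle point and the minima on both sides kept as optimised at B3LYP-D3(BJ)/def2-SVP, the barrier in electronic energy above the separated molecules in the gas phase comes to 12.2 kcal/mol at B3LYP-D3(BJ)/def2-SVP, 15.8 kcal/mol at B3LYP-D3(BJ)/def2-TZVP, 18.3 kcal/mol at M06-2X/def2-TZVP, 16.0 kcal/mol at ωB97X-D/def2-SVP and 19.2 kcal/mol at ωB97M-V/def2-TZVP. Keeping the functional of the geometry, in electronic energy in the gas phase, the change from B3LYP-D3(BJ)/def2-SVP to B3LYP-D3(BJ)/def2-TZVP//B3LYP-D3(BJ)/def2-SVP raises the barrier, counted from the separated molecules, by 3.6 kcal/mol. Next, in electronic energy in the gas phase, the change from B3LYP-D3(BJ)/def2-SVP to M06-2X/def2-TZVP//B3LYP-D3(BJ)/def2-SVP raises the barrier, counted from the separated molecules, by 6.1 kcal/mol. And for the remaining one, in electronic energy in the gas phase, the change from B3LYP-D3(BJ)/def2-SVP to ωB97X-D/def2-SVP//B3LYP-D3(BJ)/def2-SVP raises the barrier, counted from the separated molecules, by 3.8 kcal/mol.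

The step ends in `CC[C@]1(C=O)CC=CCC1`. The path closes with a -44.8 kcal/mol reaction energy between the minima at the two ends of the path, in electronic energy at ωB97M-V/def2-TZVP//B3LYP-D3(BJ)/def2-SVP in the gas phase. The geometry's own method has a -42.1 kcal/mol reaction energy between the minima at the two ends of the path, in electronic energy at B3LYP-D3(BJ)/def2-SVP in the gas phase. The step also shows a -42.8 kcal/mol reaction energy between the separate, relaxed molecules of the two sides, in electronic energy at ωB97M-V/def2-TZVP//B3LYP-D3(BJ)/def2-SVP in the gas phase. The blind forecast of -37.0 kcal/mol for the reaction energy in electronic energy between the separate, relaxed molecules of the two sides at ωB97M-V/def2-TZVP//B3LYP-D3(BJ)/def2-SVP in the gas phase was 5.8 kcal/mol too high.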